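Look at the step as drawn: `CC[C:8]#[N+:9][CH2-:4].CS[C:3](C)=[CH2:1]>>CC[C:8]1=[N:9][CH2:4][C@@:3](C)(SC)[CH2:1]1`. Which bonds have to be made? Two: C8-C1 and C4-C3. Which have to be broken? In the drawing, none breaks outright, C1-C3 drops to a single bond, and C8-N9 drops from a triple to a double bond. Now read the partners. C4 is the methylene end that carries the formal negative charge, next to the positive N9, and C8 bears the ethyl group. On the other side, C3 carries a methyl group and a methylthio group, and C1 is a methylene end. The product holds a ring of five atoms: C8, N9, C4, C3 and C1.

As drawn, from left to right, this step is a 1,3-dipolar cycloaddition of a nitrile ylide to an alkene.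

The saddle point and the minima on both sides were optimised at B3LYP-D3(BJ)/def2-SVP, and every other level you meet here is a single point on those geometries. So what are the open questions? How high is the barrier at each level, what is the reaction energy at each, and how far does each single point stand from the geometry's own level?

You need a convention for the energies: unless the sentence names something else, read every energy as electronic energy at B3LYP-D3(BJ)/def2-SVP in the gas phase and every barrier as measured from the separated molecules. The calculation starts you off with a barrier of 3.2 kcal/mol in electronic energy above the separated molecules at B3LYP-D3(BJ)/def2-SVP in the gas phase. Next comes a barrier of 3.9 kcal/mol in electronic energy above the separated molecules at M06-2X/6-31G(d)//B3LYP-D3(BJ)/def2-SVP in the gas phase. The other single point gives a barrier of 8.0 kcal/mol in electronic energy above the separated molecules at ωB97X-D/def2-TZVP//B3LYP-D3(BJ)/def2-SVP in the gas phase.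

And the two sides of the step? Here you start from a -71.7 kcal/mol reaction energy in electronic energy between the separate, relaxed molecules of the two sides at B3LYP-D3(BJ)/def2-SVP in the gas phase. Beside it stands a -81.5 kcal/mol reaction energy in electronic energy between the separate, relaxed molecules of the two sides at M06-2X/6-31G(d)//B3LYP-D3(BJ)/def2-SVP in the gas phase. Then you have a -75.2 kcal/mol reaction energy in electronic energy between the separate, relaxed molecules of the two sides at ωB97X-D/def2-TZVP//B3LYP-D3(BJ)/def2-SVP in the gas phase.

Now take the barriers again, one single point at a time, in the same order.

Set against B3LYP-D3(BJ)/def2-SVP, M06-2X/6-31G(d)//B3LYP-D3(BJ)/def2-SVP moves the barrier, counted from the separated molecules, by 0.7 kcal/mol: the two values count as about the same; both barriers are in electronic energy in the gas phase. For the remaining single point, set against B3LYP-D3(BJ)/def2-SVP, ωB97X-D/def2-TZVP//B3LYP-D3(BJ)/def2-SVP raises the barrier, counted from the separated molecules, by 4.8 kcal/mol; both barriers are in electronic energy in the gas phase.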